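`C[C:8](C)=[N:6][N:1](C)[CH2:3]C`

Look at the bonds before anything else. C3-N1 breaks and C3-N6 forms, and that is the whole of what the drawing asks for. Here is the reaction with its labels: `C[C:8](C)=[N:6][N:1](C)[CH2:3]C>>C[C:8](C)=[N+:6]([N-:1]C)[CH2:3]C`.

What do you see in the starting molecule `C[CH2:3][N:1](C)[N:6]=[C:8](C)C`? N1 carries a methyl group, the ethyl group through C3, and N6. N6 is doubly bonded to C8, which holds two methyl groups. So the ethyl group leaves one nitrogen and lands on the neighbouring one. What does that do to the formal charges? In `C[CH2:3][N+:6]([N-:1]C)=[C:8](C)C` N6 has four bonds and is drawn with a positive charge, while N1 keeps two bonds and is drawn with a negative charge. A neutral molecule has become one with two opposite charges on adjacent atoms.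

Now you need an energy, and an energy always belongs to a level. For what comes next, the level is B3LYP-D3(BJ)/def2-SVP in the gas phase and the energies are given in electronic energy, unless something else is named; a barrier is counted from the minimum at the reactant end of the path. The saddle point and the minima on both sides were optimised there. Two other levels were then applied to those same structures as single points.

So ask two things. How high is the barrier for moving C3 across? And what happens to that number when the level is exchanged?

Take the shifts one at a time, beginning with the level that shares the basis set. Here the calculation says that in electronic energy in the gas phase, the change from B3LYP-D3(BJ)/def2-SVP to B3LYP/def2-SVP//B3LYP-D3(BJ)/def2-SVP moves the barrier, counted from the minimum at the reactant end of the path, by 0.2 kcal/mol, which counts as about the same. Next comes the level with the other functional and the other basis set. For that one, in electronic energy in the gas phase, the change from B3LYP-D3(BJ)/def2-SVP to M06-2X/def2-TZVP//B3LYP-D3(BJ)/def2-SVP raises the barrier, counted from the minimum at the reactant end of the path, by 5.0 kcal/mol.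

Now you can read the barriers themselves, in the same order of levels: keeping the structures of the saddle point and of the minima on both sides as B3LYP-D3(BJ)/def2-SVP gave them, the barrier in electronic energy above the minimum at the reactant end of the path in the gas phase is 84.5 kcal/mol at B3LYP-D3(BJ)/def2-SVP, 84.3 kcal/mol at B3LYP/def2-SVP and 89.5 kcal/mol at M06-2X/def2-TZVP.

And where does the product lie relative to the starting molecule? The geometry's own level yields a reaction energy in electronic energy between the minima at the two ends of the path at B3LYP-D3(BJ)/def2-SVP in the gas phase that comes to 25.8 kcal/mol. The second level returns a reaction energy in electronic energy between the minima at the two ends of the path at B3LYP/def2-SVP//B3LYP-D3(BJ)/def2-SVP in the gas phase that comes to 26.9 kcal/mol. From the third level you get a reaction energy in electronic energy between the minima at the two ends of the path at M06-2X/def2-TZVP//B3LYP-D3(BJ)/def2-SVP in the gas phase that comes to 28.5 kcal/mol.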